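The bonds to make and break come straight from the drawing, `Br[C:2]#[N+:6][O-:1].COC[C:3](C)=[CH2:9]>>COC[C@:3]1(C)[O:1][N:6]=[C:2](Br)[CH2:9]1`. Two bonds have to form: C2-C9 and O1-C3. C9-C3 drops to a single bond. C2-N6 is drawn triple on the left and double on the right. O1-N6 is drawn single on both sides. I check the atoms next. C2 carries the bromine. N6 carries a formal plus and O1 a formal minus, and the product carries neither charge. C9 is the methylene end of the alkene. C3 holds the methyl group and the methoxymethyl group. In the product C3, O1, N6, C2 and C9 make up a ring of five atoms.

As drawn, from left to right, this step is a 1,3-dipolar cycloaddition of a nitrile oxide to an alkene.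

Now the calculation. It locates the saddle point of this step, and there the reacting atoms form a ring of five atoms. The saddle point and the minima on both sides were optimised at B3LYP-D3(BJ)/def2-SVP. Every other level is a single point on those geometries. So I have two questions. How high is the barrier? How far does that number differ from level to level? From here on, unless the sentence names something else, read every energy as electronic energy at B3LYP-D3(BJ)/def2-SVP in the gas phase and every barrier as measured from the separated molecules.

I take the shifts before the barriers, one level at a time. I begin with the level that has another basis set and no dispersion term. From B3LYP-D3(BJ)/def2-SVP to B3LYP/6-31G(d)//B3LYP-D3(BJ)/def2-SVP the barrier, counted from the separated molecules, rises by 3.8 kcal/mol; both barriers are in electronic energy in the gas phase.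

Next I return to the basis set of the geometry's own level and look at the dispersion term alone. At B3LYP-D3(BJ)/def2-SVP, in electronic energy, the D3(BJ) dispersion term lowers the barrier, counted from the separated molecules, by 6.3 kcal/mol.

Now I keep the dispersion term and change only the basis set. From B3LYP-D3(BJ)/def2-SVP to B3LYP-D3(BJ)/def2-TZVP//B3LYP-D3(BJ)/def2-SVP the barrier, counted from the separated molecules, rises by 1.9 kcal/mol; both barriers are in electronic energy in the gas phase.

I keep that basis set and change the density functional as well. From B3LYP-D3(BJ)/def2-SVP to PBE0-D3(BJ)/def2-TZVP//B3LYP-D3(BJ)/def2-SVP the barrier, counted from the separated molecules, rises by 2.5 kcal/mol; both barriers are in electronic energy in the gas phase.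

That settles the shifts. Now I can write down the barriers themselves, level by level: the barrier in electronic energy above the separated molecules in the gas phase, always with the saddle point and the minima on both sides as optimised at B3LYP-D3(BJ)/def2-SVP, comes to 4.8 kcal/mol at B3LYP-D3(BJ)/def2-SVP, 8.6 kcal/mol at B3LYP/6-31G(d), 11.1 kcal/mol at B3LYP/def2-SVP, 6.7 kcal/mol at B3LYP-D3(BJ)/def2-TZVP and 7.3 kcal/mol at PBE0-D3(BJ)/def2-TZVP.

The energy between the two sides of the step is the last thing I ask about. I start with a reaction energy that comes to -54.7 kcal/mol in electronic energy between the separate, relaxed molecules of the two sides at B3LYP-D3(BJ)/def2-SVP in the gas phase. Next I note a reaction energy that comes to -53.6 kcal/mol in electronic energy between the separate, relaxed molecules of the two sides at B3LYP/6-31G(d)//B3LYP-D3(BJ)/def2-SVP in the gas phase. Beside it I put a reaction energy that comes to -48.1 kcal/mol in electronic energy between the separate, relaxed molecules of the two sides at B3LYP/def2-SVP//B3LYP-D3(BJ)/def2-SVP in the gas phase. Then comes a reaction energy that comes to -50.6 kcal/mol in electronic energy between the separate, relaxed molecules of the two sides at B3LYP-D3(BJ)/def2-TZVP//B3LYP-D3(BJ)/def2-SVP in the gas phase. I close with a reaction energy that comes to -58.2 kcal/mol in electronic energy between the separate, relaxed molecules of the two sides at PBE0-D3(BJ)/def2-TZVP//B3LYP-D3(BJ)/def2-SVP in the gas phase.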